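Notes to self on this step. The forecaster could see the structures, the bonds that change, the level and the medium, and nothing else: it saw no number from the calculation. So start where it started, with the drawing: `COC(=O)[c:5]1[n:2][n:10][cH:4][n:6][n:8]1.CS[C:1]#[C:9]C>>COC(=O)[C@:5]12[N:2]=[N:10][C@H:4]([N:6]=[N:8]1)[C:9](C)=[C:1]2SC`. The step drawn here, read from left to right, is a Diels-Alder reaction of an azine with an alkyne. Partner A is `COC(=O)[c:5]1[n:2][n:10][cH:4][n:6][n:8]1`, which bears N2, C4, C5, N6, N8 and N10, and partner B is `C[C:9]#[C:1]SC`, which bears C1 and C9.

Reading the drawing first. The ring of partner A has six atoms, four of them nitrogen. C5 is bonded to N2 and N8 and carries the ester group, while C4 is bonded to N10 and N6 and carries a hydrogen. On the alkyne, C1 carries the methylthio group and C9 the methyl group. The new bonds are C5-C1 and C4-C9, so C1 and C9 end up bridging C5 and C4. In the drawn product N2-N10, N8-N6 and C1-C9 are double bonds, and C5 and C4 each carry four single bonds.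

Now the forecast. The forecaster reasoned, mistakenly, that the ester group would make C5 the electrophilic ring carbon; an acceptor there gives that role to the far carbon, C4. It reasoned that the methylthio group on C1 would push electron density into the triple bond and enrich C9. The forecaster concluded that C4-C9 should be the tighter contact at the saddle point, and that C5-C1 should stay the longer one. It guessed a length for each. The forecaster thought that an alkyne would be a poorer partner than an electron-rich alkene, since the linear unit must bend. The forecaster argued that the sulfur donor and the ester acceptor should still make a well-matched pair. It expected the free-energy barrier to carry the cost of bringing two molecules together as well. The forecaster judged from its two lengths that the transition state would be central.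

Lengths next. The optimised saddle point has C5-C1 measuring 2.59 Å at the transition state. The forecast of 2.55 Å for C5-C1 was 0.04 Å too short, which counts as a hit. The other new contact shows C4-C9 measuring 2.01 Å. The forecast of 2.15 Å for C4-C9 was 0.14 Å too long, which counts as a hit. For scale, the product end of the path has C5-C1 measuring 1.51 Å at the product end of the path and C4-C9 measuring 1.49 Å.

A note on conventions: bond orders are Wiberg bond orders in the IAO basis and charges are IAO charges, at B3LYP-D3(BJ)/def2-SVP. How far have the bonds come? The saddle point carries a bond order of 0.16 for C5-C1 at the transition state and a bond order of 0.42 for C4-C9. Inside the ring it has a bond order of 1.58 for N8-N6 and a bond order of 1.57 for N2-N10. The ring bonds at C5 stand at a bond order of 1.29 for C5-N8 and a bond order of 1.29 for C5-N2, those at C4 at a bond order of 1.21 for N6-C4 and a bond order of 1.21 for N10-C4. The alkyne unit shows a bond order of 2.30 for C1-C9. C5-C1 stands at 16% of its change in bond order, and C4-C9 stands at 41% of its change in bond order. The two forming bonds have made 28% of their change in bond order on average, with a synchronicity of 0.55 at the transition state. The blind forecast that the transition state would be central does not hold: the saddle point is early. The path has a single stage, and along the path C5-C1 lags behind C4-C9.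

One convention before the energies: unless the sentence names something else, read every energy as free energy (low modes after Grimme, 1 atm) at ωB97M-V/def2-TZVP on geometries from B3LYP-D3(BJ)/def2-SVP in the gas phase and every barrier as measured from the separated molecules.

The frontier orbitals come next. Partner A has the HOMO of partner A at -6.8 eV at B3LYP-D3(BJ)/def2-SVP and the LUMO of partner A at -3.3 eV at B3LYP-D3(BJ)/def2-SVP. Partner B has the HOMO of partner B at -5.8 eV at B3LYP-D3(BJ)/def2-SVP and the LUMO of partner B at 0.2 eV at B3LYP-D3(BJ)/def2-SVP. The gap from the HOMO of partner B to the LUMO of partner A at B3LYP-D3(BJ)/def2-SVP, 2.5 eV, is smaller than the gap from the HOMO of partner A to the LUMO of partner B at B3LYP-D3(BJ)/def2-SVP, 7.0 eV. At the saddle point the charge bookkeeping reads as a pair: partner A has taken up 0.22 e of charge at the transition state, and partner B has given up 0.22 e of charge at the transition state.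

Then the cost of reaching that geometry. The electronic distortion energy of partner A at B3LYP-D3(BJ)/def2-SVP in the gas phase, 17.7 kcal/mol, is larger than that of partner B, 13.9 kcal/mol. The 17.7 kcal/mol of electronic energy to distort partner A, the 13.9 kcal/mol of electronic energy to distort partner B and the electronic interaction energy of -25.2 kcal/mol between them add up to the barrier of 6.4 kcal/mol in electronic energy above the separated molecules at B3LYP-D3(BJ)/def2-SVP in the gas phase.

Across the whole step the calculation gives a -23.7 kcal/mol reaction energy between the separate, relaxed molecules of the two sides, in free energy (low modes after Grimme, 1 atm) at ωB97M-V/def2-TZVP//B3LYP-D3(BJ)/def2-SVP in the gas phase. The step itself comes to a barrier of 29.9 kcal/mol above the separated molecules, in free energy (low modes after Grimme, 1 atm) at ωB97M-V/def2-TZVP//B3LYP-D3(BJ)/def2-SVP in the gas phase. The blind forecast of 22.0 kcal/mol for the barrier in free energy (low modes after Grimme, 1 atm) above the separated molecules at ωB97M-V/def2-TZVP//B3LYP-D3(BJ)/def2-SVP in the gas phase was 7.9 kcal/mol too low.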